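`C[C@@H:8]1[N:2]=[N:3][CH2:4][CH:1]=[C:9]1Oc1ccccc1`

Which groups sit on the atoms that react? A methyl group stands on C8, and a phenoxy group stands on its neighbour C9, joined through the oxygen, in the reaction as drawn: `C[C@@H:8]1[N:2]=[N:3][CH2:4][CH:1]=[C:9]1Oc1ccccc1>>C/[CH:8]=[C:9](/Oc1ccccc1)[CH:1]=[CH2:4].[N:2]#[N:3]`.

C8 also holds one hydrogen and is the stereocentre of the reactant. C1 holds one hydrogen and C4 holds two, and these two carbons carry hydrogen alone. N2 and N3 bear no group at all: each is bonded to the other and to one ring carbon.

As drawn, from left to right, this step is a retro-Diels-Alder loss of dinitrogen from a 3,6-dihydropyridazine to a diene.

What are the molecules on each side? The reactant is a single ring of six atoms, four carbons and two nitrogens, with one carbon-carbon double bond and one nitrogen-nitrogen double bond in it. The phenoxy group hangs from that ring and its benzene ring plays no part in the bond changes. On the right stand two molecules: the open-chain diene `C=C/C(=C\C)Oc1ccccc1` and `N#N`.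

Which bonds break? There are two of them, both in the ring: C8-N2 breaks and C4-N3 breaks. They are the two bonds that tie the nitrogen pair to the carbon framework, one on each side of it. As drawn, no bond forms between atoms that were apart in the reactant.

What happens to the bonds that stay? C8-C9 rises to a double bond, and so does C1-C4. C9-C1, the double bond of the ring, drops to a single bond. N2-N3 rises to a triple bond, and the nitrogen pair leaves as a molecule of its own.

What does the carbon chain look like at the end? Its four reacting carbons stand in the row C8, C9, C1, C4. The methyl group now sits on a doubly bonded C8, which has lost its stereocentre, and the phenoxy group still sits on C9, an inner carbon of the diene. C4 has become a methylene end, and C1 keeps its one hydrogen.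

How far a bond has come means the share that it has made of its change in Wiberg bond order between the path's two ends; energies are electronic, at B3LYP-D3(BJ)/def2-SVP, in the gas phase, counted from the minimum at the reactant end of the path. This step's barrier is 11.1 kcal/mol and its reaction energy -32.3 kcal/mol. The saddle point has C8-N2 at 1.88 Å (bond order 0.55) and C4-N3 at 1.84 Å (bond order 0.58).

There the two breaking bonds have come 41% of their way on the mean; in its class, 274 steps computed alike, the median is 38% and eight of ten lie between 35% and 41%: this step lies at the upper edge of that span, within a point of its end. Cut in two at their median reaction energy, -31.5 kcal/mol, these steps stand so: the more downhill half has its saddle points at a median of 38%, the other half at 39%: within a point of each other: in this class the two halves do not part; this step is of the more downhill half. Over 87 classes computed alike the classes' saddle points lie at a median of 27% in the most downhill third of the classes, by their median reaction energies (-107.9 kcal/mol to -31.5 kcal/mol), of 39% in the middle third and of 51% in the third at the uphill end (-9.5 kcal/mol to +39.7 kcal/mol); this step's class, at -31.5 kcal/mol, stands in the first third; for related steps textbooks know this direction, the more downhill the earlier the saddle point, as the Hammond postulate. On a next step of this step's class allow for 3 points to either side of the class's median: eight of ten or more of its steps lie within that.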